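`c1ccc([C:8]#[N+:1][S-:7])cc1.C[C:4]#[C:9]c1ccoc1`

We have two bonds to make on this board, C8-C9 and S7-C4, and the drawing asks us to break none outright. Let us write the whole thing down: `c1ccc([C:8]#[N+:1][S-:7])cc1.C[C:4]#[C:9]c1ccoc1>>C[c:4]1[s:7][n:1][c:8](-c2ccccc2)[c:9]1-c1ccoc1`. As drawn, from left to right, this step is a 1,3-dipolar cycloaddition of a nitrile sulfide to an alkyne.

Now we go through the left-hand side slowly. In `[S-:7][N+:1]#[C:8]c1ccccc1` a phenyl ring is attached to C8, C8 is triply bonded to N1, and N1 carries S7; the formal charges are plus on N1 and minus on S7. In `C[C:4]#[C:9]c1ccoc1` the triple bond runs between C4 and C9, with a methyl group on C4 and a furan ring on C9. So S7, at one end of the chain of three atoms, has to reach C4, the carbon with the methyl group, and C8, at the other end, has to reach C9, the carbon with the furan ring. On the right-hand side, `C[c:4]1[s:7][n:1][c:8](-c2ccccc2)[c:9]1-c1ccoc1` holds a new ring of five atoms and carries no formal charges. Going round that ring we meet S7, N1, C8, C9 and C4. C8-N1 and C9-C4, drawn as triple bonds on the left, are ring bonds on the right.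

A word on conventions: unless the sentence names something else, read every energy as electronic energy at B3LYP-D3(BJ)/def2-SVP in the gas phase and every barrier as measured from the complex of the two partners. The bond orders are of Wiberg's kind, in the IAO basis.

Now we keep our eyes on two pairs of atoms, C8 with C9 and S7 with C4. Once 25% of the stretch of the path in which the bonds change lies behind, the electronic energy at B3LYP-D3(BJ)/def2-SVP in the gas phase has come to 18.5 kcal/mol above the complex of the two partners; C8-C9 measures 2.40 Å (bond order 0.19), S7-C4 measures 2.60 Å (0.25).

Where does the transition state lie? The transition state is reached at 28% of the stretch of the path in which the bonds change.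

How high does it stand? The computed climb comes out as a barrier of 18.6 kcal/mol above the complex of the two partners, in electronic energy at B3LYP-D3(BJ)/def2-SVP in the gas phase. Beside it we write a barrier of 20.1 kcal/mol above the complex of the two partners, in electronic energy at ωB97M-V/def2-TZVP//B3LYP-D3(BJ)/def2-SVP in the gas phase.

How far have the forming bonds come at that saddle point? The two forming bonds have made 21% of their change in bond order at the transition state, on average: by that measure (under 40% early, over 60% late) it is early; where it lies on the way, in per cent of the stretch, is another measure. Along the path the bonds change in one stage.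

We turn to C8-C9 and S7-C4 once more, in the closing part of the stretch. Once 98% of the stretch of the path in which the bonds change lies behind, the electronic energy at B3LYP-D3(BJ)/def2-SVP in the gas phase has come to 45.2 kcal/mol below the complex of the two partners; C8-C9 measures 1.50 Å (bond order 1.13), S7-C4 measures 1.87 Å (1.10).

Still, the point at 98% of that stretch is not the path's end: its energy stands 20.1 kcal/mol above the minimum at the product end of the path. For the whole step we write down a reaction energy that comes to -65.3 kcal/mol between the minima at the two ends of the path, in electronic energy at B3LYP-D3(BJ)/def2-SVP in the gas phase. This step's reaction energy is better taken from ωB97M-V/def2-TZVP, which on the same geometries gives -75.5 kcal/mol.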